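`C[S@:4]([CH2:7][C:8](C=O)=[CH2:9])=[O:5]>>C[S:4][O:5][CH2:9][C:8](C=O)=[CH2:7]`

`C[Si](C)(C)O[C:8](=[CH2:9])[CH2:7][S@@:4](C)=[O:5]>>C[Si](C)(C)O[C:8]([CH2:9][O:5][S:4]C)=[CH2:7]`

The two reactions drawn here belong to one class: read from left to right, each is a [2,3]-sigmatropic rearrangement of an allylic sulfoxide or selenoxide (the Mislow-Evans type).

Both reactions share one reacting frame. Sulfur S4 carries a methyl group and oxygen O5, and it is bound to the methylene carbon C7; C7 is joined to C8, and C8 is joined by a double bond to the terminal methylene carbon C9. In both reactions the C9-O5 bond forms and the C7-S4 bond breaks, while C8-C7 rises to a double bond and C9-C8 drops to a single bond. The one group that is changed stands on C8. In the formyl member, C8 bears a formyl group, attached through its carbon; in the trimethylsiloxy member, C8 bears an oxygen that links it to a silicon atom with three methyl groups. C8 is the middle carbon of the three-carbon chain, so the group sits on an atom that belongs to neither the forming nor the breaking bond, next to C7 and C9, the two carbons that do. In each product, S4 with its methyl group is singly bonded to O5, O5 is bound to C9, and C7 is the terminal methylene end of the double bond to C8.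

Two barriers that lie 1.0 kcal/mol or less apart count as too close to call; the kind of energy and the medium stay the same throughout: electronic energy, in the gas phase; for either member a barrier is the height above the reactant at its lowest located minimum; each structure is the one optimised at B3LYP-D3(BJ)/def2-SVP, whatever the level of its energy.

At B3LYP/def2-SVP, the formyl member has a barrier of 13.2 kcal/mol and the trimethylsiloxy member one of 19.0 kcal/mol; the gap is 5.8 kcal/mol, and the lower barrier is the formyl member's.

At B3LYP-D3(BJ)/def2-SVP the barrier is 13.2 kcal/mol for the formyl member and 18.6 kcal/mol for the trimethylsiloxy member: the formyl member has the lower one, by 5.4 kcal/mol.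

Set against B3LYP/def2-SVP, B3LYP-D3(BJ)/def2-SVP moves the formyl member's barrier by 0.0 kcal/mol and the trimethylsiloxy member's by -0.4 kcal/mol; the trimethylsiloxy member's barrier less the formyl member's makes a gap of +5.8 kcal/mol before the change and of +5.4 kcal/mol after, a move of 0.4 kcal/mol.

For the 156 pairs counted in this class, which 125 reactions make up, a single barrier moves by a median of 0.9 kcal/mol, the gap of a pair by a median of 0.5 kcal/mol, signs left aside; eight of ten gaps keep within 1.6 kcal/mol; of the 88 pairs whose gap is called at B3LYP/def2-SVP, the order is kept at B3LYP-D3(BJ)/def2-SVP by 72, turned round by none and too close to call for 16; this pair is one of those counted.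

As for a further pair of this class, the gap at B3LYP/def2-SVP carries over to B3LYP-D3(BJ)/def2-SVP as it is, within 1.6 kcal/mol in eight cases of ten; a single barrier moves further, though by less than twice as much: 0.9 kcal/mol in the median against 0.5 kcal/mol; these numbers leave aside how near either level comes to the truth.

The gap of this pair moves by 0.4 kcal/mol, which lies within the 1.6 kcal/mol of eight in ten; and the order stands: the lower barrier is the formyl member's at B3LYP/def2-SVP and at B3LYP-D3(BJ)/def2-SVP.

How often such an estimate holds was counted on some computed cases of the class; for further cases it may hold less often.

The def2-SVP basis is too small for the bonds of oxidised sulfur. The barriers are better taken from ωB97M-V/def2-TZVP, which on the same geometries gives 24.2 kcal/mol for the formyl member and 31.9 kcal/mol for the trimethylsiloxy member.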